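The forecaster thought first of what the five-membered ring would have to give up. The starting structure is `O[c:1]1[nH]cc([NH2:9])[cH:7]1`: a ring of four carbons and one nitrogen, with a hydroxyl group on C1, an amino group whose nitrogen is N9, and C7 lying between C1 and the carbon that carries N9. The drawn product is `O[C-:1]=[NH+][CH-]C1=[CH:7][NH2+:9]1`. Two bonds change. C1-C7 breaks, which opens the five-membered ring. N9-C7 forms, which closes a three-membered ring made of N9, C7 and the carbon between them. What remains of the old ring is an open chain with formal charges on C1, on the chain nitrogen and on the neighbouring carbon, and N9 carries a formal positive charge.

What would a reader of these drawings alone say about the height of the climb? The forecaster reasoned that the delocalised ring would be a very stable starting point. It reasoned that the product, small-ringed and charge-separated with no medium around it, should lie very high. The forecaster argued that a neutral amine closing onto a ring carbon would receive no electronic push, and that C1 would be a poor leaving group. The barrier was therefore expected to be of the order of cutting a ring carbon-carbon bond outright.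

Where would the saddle point sit along the way? The forecaster inferred that so unfavourable a step should have a late transition state. It pictured C1-C7 as mostly broken there, and it expected N9-C7 to be largely made, only a little beyond its length in the product ring.

What has to be known to test this? The geometry comes up for inspection to begin with. At the start the calculation gives C1-C7 at 1.38 Å at the reactant end of the path. At the saddle point it gives N9-C7 at 1.89 Å and C1-C7 at 2.88 Å at the transition state, and the reacting atoms form a ring of six atoms. The closed three-membered ring has N9-C7 at 1.58 Å at the product end of the path. Is this stationary point a genuine saddle? The calculation finds a single imaginary frequency of 285i cm-1.

Lengths alone do not say how far a bond has changed, and a second yardstick is needed: bond orders are Wiberg bond orders in the IAO basis and charges are IAO charges, at B3LYP-D3(BJ)/def2-SVP. By that yardstick the calculation gives a bond order of 0.52 for N9-C7 at the transition state and a bond order of 0.13 for C1-C7. In terms of progress, N9-C7 has covered 64% of the way to its product bond order, and C1-C7 has covered 93% of the way to its product bond order. On the sequence of the two events, along the path C1-C7 changes before N9-C7, and along the path the bonds change in one stage.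

Does the charge on C1 move as the drawn product would have it? The calculation gives C1 with a charge of 0.27 e at the reactant end of the path and then C1 with a charge of -0.05 e at the transition state.

Only now does the energy come into question, and its convention has to be fixed: energies are given in electronic energy at M06-2X/def2-TZVP//B3LYP-D3(BJ)/def2-SVP in the gas phase, unless something else is named, and a barrier is counted from the minimum at the reactant end of the path. The calculation gives a barrier of 121.8 kcal/mol in electronic energy above the minimum at the reactant end of the path at M06-2X/def2-TZVP//B3LYP-D3(BJ)/def2-SVP in the gas phase. For the step as a whole it gives a reaction energy of 115.4 kcal/mol in electronic energy between the minima at the two ends of the path at M06-2X/def2-TZVP//B3LYP-D3(BJ)/def2-SVP in the gas phase.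

The guesses can then be taken one by one. On the climb, the blind forecast of 85.0 kcal/mol for the barrier in electronic energy above the minimum at the reactant end of the path at M06-2X/def2-TZVP//B3LYP-D3(BJ)/def2-SVP in the gas phase came out 36.8 kcal/mol too low. On the closing bond, the blind forecast of 1.70 Å for N9-C7 at the transition state came out 0.19 Å too short. On the opening bond, the forecast of 2.10 Å for C1-C7 came out 0.78 Å too short. On the place of the saddle point along the path, the blind forecast that the transition state would be late holds: this is a late transition state.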